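`C[C:4]#[N+:8][CH2-:2].O=[N+]([O-])[C:6]1=[CH:7]CCCC1`

How high is the barrier for each group on C6 in this ring-forming addition, and which other quantity changes from member to member along with it?

The position that varies is C6, and four groups are tried there: nitro, cyanomethyl, trifluoromethyl and difluoromethyl. One reactant is the same in every member, `C[C:4]#[N+:8][CH2-:2]`. In it N8 stands between C2, the methylene end, and C4, which carries a methyl group. The other reactant is a ring alkene with the double bond C6-C7. With the nitro group the whole step is drawn as `C[C:4]#[N+:8][CH2-:2].O=[N+]([O-])[C:6]1=[CH:7]CCCC1>>C[C:4]1=[N:8][CH2:2][C@H:7]2CCCC[C@@:6]12[N+](=O)[O-]`. The cyanomethyl member starts from `N#CCC1=CCCCC1`, the trifluoromethyl member from `FC(F)(F)C1=CCCCC1`, and the difluoromethyl member from `FC(F)C1=CCCCC1`.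

All four members share the same bond changes. Two bonds form, C4-C6 and C2-C7. C6-C7 drops to a single bond, and C4-N8 drops from a triple to a double bond. The atoms C4, N8, C2, C7 and C6 end up in one new ring, and this ring shares the edge C6-C7 with the old one. Each drawn product therefore has a five-membered ring fused to a six-membered ring. C6 ends up with four bonds to non-hydrogen atoms: to C4, to C7, to a ring carbon and to the group. C7 keeps its hydrogen and is bonded to C2.

The group sits directly on C6, at one end of the new C4-C6 bond, and C7 bears no group in any member. The atom that joins the group to C6 sorts the members into two sets. In the nitro member it is a nitrogen, which carries two oxygens. In the other three it is a carbon. Among these, the trifluoromethyl and difluoromethyl groups bear fluorine on that carbon: three atoms in the first, and two in the second, with a hydrogen in place of the third. The cyanomethyl group has two hydrogens on that carbon, and its cyano group is attached there as well.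

Does the barrier sort by the atom on C6? Do the two groups with fluorine stand together? And does anything at the transition state set the nitro member apart from the rest?

Now to the height of the climb. Unless the sentence names something else, read every energy as electronic energy at ωB97M-V/def2-TZVP on geometries from B3LYP-D3(BJ)/def2-SVP in the gas phase and every barrier as measured from the separated molecules. In rising order of the barrier in electronic energy above the separated molecules at ωB97M-V/def2-TZVP//B3LYP-D3(BJ)/def2-SVP in the gas phase: the nitro member, 5.6 kcal/mol, and the trifluoromethyl member, 5.9 kcal/mol, about the same; the cyanomethyl member, 7.4 kcal/mol, and the difluoromethyl member, 7.6 kcal/mol, about the same. The series spans a range of 2.0 kcal/mol between the lowest and the highest value of the barrier in electronic energy above the separated molecules at ωB97M-V/def2-TZVP//B3LYP-D3(BJ)/def2-SVP in the gas phase in the series.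

The first quantity to ask about is the reaction energy of the whole step, from the separate molecules to the drawn product. The calculation gives a reaction energy of -74.2 kcal/mol in electronic energy between the separate, relaxed molecules of the two sides at ωB97M-V/def2-TZVP//B3LYP-D3(BJ)/def2-SVP in the gas phase for the nitro member. Next comes a reaction energy of -75.7 kcal/mol in electronic energy between the separate, relaxed molecules of the two sides at ωB97M-V/def2-TZVP//B3LYP-D3(BJ)/def2-SVP in the gas phase for the cyanomethyl member. Beside it stands a reaction energy of -75.7 kcal/mol in electronic energy between the separate, relaxed molecules of the two sides at ωB97M-V/def2-TZVP//B3LYP-D3(BJ)/def2-SVP in the gas phase for the trifluoromethyl member. The fourth value is a reaction energy of -75.2 kcal/mol in electronic energy between the separate, relaxed molecules of the two sides at ωB97M-V/def2-TZVP//B3LYP-D3(BJ)/def2-SVP in the gas phase for the difluoromethyl member.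

The second quantity is a length at the transition state: how close have the atoms of each forming bond come? In rising order of the length of C4-C6 at the transition state: the cyanomethyl member, 2.36 Å, and the difluoromethyl member, 2.37 Å, and the trifluoromethyl member, 2.39 Å, about the same; the nitro member, 2.54 Å. Inside a single member, the two forming bonds can be set against each other. C4-C6 at the transition state of the nitro member, 2.54 Å, is longer than C2-C7, 2.48 Å. In the members that attach their group through carbon, C2-C7 at the transition state of the trifluoromethyl member, 2.48 Å, is longer than C4-C6, 2.39 Å, C2-C7 at the transition state of the cyanomethyl member, 2.45 Å, is longer than C4-C6, 2.36 Å, and C2-C7 at the transition state of the difluoromethyl member, 2.50 Å, is longer than C4-C6, 2.37 Å.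

How far have the bonds come in bond order, and how evenly? The bond orders are of Wiberg's kind, in the IAO basis, at B3LYP-D3(BJ)/def2-SVP. Over the whole series, the transition state is early in all four members. On average the two forming bonds stand at 18% of their change in bond order at the transition state of the nitro member, while on average the two forming bonds stand at 25% of their change in bond order at the transition state of the trifluoromethyl member. Next to these, on average the two forming bonds stand at 27% of their change in bond order at the transition state of the cyanomethyl member, and on average the two forming bonds stand at 25% of their change in bond order at the transition state of the difluoromethyl member.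

How evenly the two change is the final question. In rising order of the synchronicity at the transition state: the nitro member, 0.69; the trifluoromethyl member, 0.95, and the difluoromethyl member, 0.97, and the cyanomethyl member, 0.98, about the same. Taking the three groups attached through carbon one by one, C2-C7 and C4-C6 are about equally far along at the transition state of the trifluoromethyl member, C2-C7 and C4-C6 are about equally far along at the transition state of the cyanomethyl member, and at the transition state of the difluoromethyl member, C2-C7 and C4-C6 are about equally far along.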